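In `C[C:2]#[N+:5][CH-:3][C:6](F)=[C:9](C)[CH3:8]>>C/[CH:2]=[N:5]/[CH:3]=[C:6](/F)[C:9](C)=[CH2:8]`, the bond to be made is H8-C2 and the bond to be broken is H8-C8.

The step drawn here, read from left to right, is a [1,6] shift of hydrogen from a methyl group, cis to the dipole on the far carbon of the vinyl group, to the nitrile carbon of a C-vinyl nitrile ylide, giving a 2-azatriene.

On the left stands the ylide. C2 carries a methyl group and is triply bonded to N5, which bears the formal positive charge. C3, which bears one hydrogen and the formal negative charge, joins N5 to C6. C6 carries fluorine and is double-bonded to C9. C9 carries two methyl groups, and the carbon of one of them is C8, which holds H8. On the right stands the azatriene, which has no formal charges. C2 now carries the former H8 beside its methyl group and is double-bonded to N5. C8 is a terminal methylene carbon. C8-C9 rises to a double bond, C6-C3 rises to a double bond, and C9-C6 drops to a single bond. The fluorine-bearing C6 is now a vinyl carbon double-bonded to C3.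

The two levels differ in how the energy is computed, not in the structures: the geometries are those of B3LYP-D3(BJ)/def2-SVP; each reaction energy is taken between the reactant and the product, each at its lowest located minimum; the energies are electronic, in the gas phase.

For this step the calculation gives a reaction energy of -23.2 kcal/mol at B3LYP-D3(BJ)/def2-SVP and of -27.2 kcal/mol at ωB97M-V/def2-TZVP: the reaction energy shifts by -4.0 kcal/mol.

For this class (166 counted steps), the median shift is -4.0 kcal/mol and eight of ten fall between -5.5 kcal/mol and -2.6 kcal/mol; this step is not among those counted; it lies inside that span.

With a further step of this class in hand, the estimate of the reaction energy at ωB97M-V/def2-TZVP is the value at B3LYP-D3(BJ)/def2-SVP less 4.0 kcal/mol; 1.5 kcal/mol is the margin, that span's farthest reach from its median; that margin is on the change of level alone.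

On this step -23.2 kcal/mol less 4.0 kcal/mol gives -27.2 kcal/mol, which is the value computed at ωB97M-V/def2-TZVP to the tenth; taken over unchanged, the value at B3LYP-D3(BJ)/def2-SVP would lie 4.0 kcal/mol from the one at ωB97M-V/def2-TZVP.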